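`C[CH:4]([CH:2]=O)[C:5](=O)[NH2:10]>>C[CH:4]=[C:5]=O.O=[CH:2][NH2:10]` is the first reaction and `C/[N:12]=[C:3](N)\[C:8](N)=[CH:1]\C>>C[N:12]1[C@@H:1](C)[C:8](N)=[C:3]1N` is the second reaction. Do the two barriers keep their order and their distance from each other on the way from electronic energy to free energy?

Notes to self: structures before any energy.

The reactant of the first reaction is `C[CH:4]([CH:2]=O)[C:5](=O)[NH2:10]`. It is an open chain with C4 in the middle. C4 bears four things: a hydrogen, a methyl group, the aldehyde carbon C2 and the amide carbon C5. C2 carries a doubly bonded oxygen and one hydrogen. C5 carries a carbonyl oxygen and the amino nitrogen N10; this is a primary amide group. Now the bonds. N10-C2 forms. C4-C2 breaks. C5-N10 breaks. C4-C5 rises to a double bond. In words: the amino group leaves the amide carbon and lands on the aldehyde carbon, and the aldehyde carbon lets go of the central carbon. One bond forms and two bonds break. The reacting atoms C2, C4, C5 and N10 form a ring of four atoms at the transition state. At the end stand `C[CH:4]=[C:5]=O` and `O=[CH:2][NH2:10]`. The former is methylketene: C4 keeps its hydrogen and its methyl group, and C5 holds two double bonds, one to C4 and one to its oxygen. The other is formamide: C2 still has its oxygen and its hydrogen, and now it has N10 too. New at the end are the cumulated pair of double bonds and the formyl amide. Gone are the aldehyde group and the chain that held everything on one carbon.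

The reactant of the second reaction is `C/[N:12]=[C:3](N)\[C:8](N)=[CH:1]\C`. Here the backbone runs N12, C3, C8, C1. N12 and C3 share a double bond, an imine. C8 and C1 share a double bond, an alkene. A single bond between C3 and C8 joins the two units. N12 bears a methyl group, C3 an amino group, C8 an amino group, and C1 a hydrogen and a methyl group. Now the bonds. C1-N12 forms. C8-C1 drops to a single bond. C3-C8 rises to a double bond. C3-N12 drops to a single bond. One bond forms and no bond breaks; the two ends of the backbone join. The reacting atoms C1, C8, C3 and N12 form a ring of four atoms at the transition state. The product is `C[N:12]1[C@@H:1](C)[C:8](N)=[C:3]1N`. It is a ring of four members, one nitrogen and three carbons, with one double bond inside. Both amino groups now sit on that double bond. C1 has four different partners at the end, a hydrogen, a methyl group, N12 and C8, and it is drawn as a stereocentre.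

Side by side, read off the drawings. Alike: in each case the ring of four at the transition state holds three carbons and one nitrogen, the one new bond joins a carbon to a nitrogen, and a single bond between two carbons becomes a double bond. Different: one molecule has two carbonyl oxygens and a single nitrogen, the other has three nitrogens and no oxygen at all. In one the ring of four comes apart again into a ketene and an amide; in the other it stays as the ring of the product. One reactant has its two double bonds apart from each other on a saturated carbon, the other has them next to each other in one conjugated chain.

On molecule count and on hydrogen, the first reaction turns one molecule into two, the second reaction one into one; in neither is a hydrogen among the atoms whose bonds form or break.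

All barriers here stand at ωB97M-V/def2-TZVP on geometries from B3LYP-D3(BJ)/def2-SVP in the gas phase; each barrier is counted from the minimum at the reactant end of the path. Temperature 298.15 K; zero-point and thermal terms from the frequencies at B3LYP-D3(BJ)/def2-SVP.

For the first reaction, in kcal/mol: 60.4 in electronic energy, 59.0 with zero-point energy, 58.8 as an enthalpy, 59.4 as a free energy (harmonic, 1 atm), 59.2 as a free energy (low modes after Grimme, 1 M). The barrier of the second reaction, kind by kind, in kcal/mol: 57.6 (electronic energy), 55.9 (with zero-point energy), 55.6 (enthalpy), 56.5 (free energy, harmonic, 1 atm), 56.2 (free energy, low modes after Grimme, 1 M).

What does zero-point energy do to each barrier? In the calculation, zero-point energy shifts the first reaction's barrier by -1.4 kcal/mol and the second's by -1.7 kcal/mol: the two steps are about the same. And the step that brings in the thermal free-energy term? Here from enthalpy to free energy (harmonic, 1 atm) the first reaction's barrier shifts by +0.6 kcal/mol and the second's by +0.9 kcal/mol: the two steps are about the same. Then the standard state. From 1 atm to 1 M neither free-energy barrier moves: in each reaction one species becomes one saddle point.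

How do these zero-point steps sit among other computed reactions of the same kind? Set against that background, the first reaction's zero-point step, -1.4 kcal/mol, lies above the last tenth of the 1,588 computed reactions in which one molecule ends as more: median -4.2 kcal/mol, first and last tenth -6.1 kcal/mol and -2.3 kcal/mol. For the partner, -1.7 kcal/mol is the second reaction's zero-point step; the 5,363 computed reactions in which one molecule stays one have a median of -2.2 kcal/mol, with the first tenth at -3.9 kcal/mol and the last at -0.9 kcal/mol: it lies between the two tenths.

Back to the opening question: counted as the first reaction's barrier less the second's, the gap is +2.8 kcal/mol in electronic energy and +3.0 kcal/mol in free energy (low modes after Grimme, 1 M): it has moved by less than 1.0 kcal/mol. In 66 of 100 pairs of this kind the zero-point step is the lower for the reaction whose molecule ends as more; in this pair the two steps are about the same.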